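`C[C:9](C)=[O+:1][O-:2].FC(F)C[OH:4]`

Two methyl groups sit on C9 of the carbonyl oxide. Its third neighbour is O1, which carries a formal positive charge and is joined in turn to O2, a terminal oxygen with a formal negative charge. The alcohol has H4 on O4, and the other neighbour of O4 is a methylene group. On that methylene group stands a carbon bearing two fluorine atoms and one hydrogen, so the fluorine atoms stand two carbons away from O4. The reaction as drawn is `C[C:9](C)=[O+:1][O-:2].FC(F)C[OH:4]>>C[C:9](C)([O:1][OH:2])[O:4]CC(F)F`. The step drawn here, read from left to right, is a gas-phase addition of the O-H bond of a single water or alcohol molecule across a carbonyl oxide.

Which bonds does the drawing ask to form? A new bond C9-O4 joins the alcohol oxygen to the central carbon of the carbonyl oxide. A new bond O2-H4 places the hydrogen on the terminal oxygen. Two bonds form, then, one at each end of the three-atom chain C9, O1, O2.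

Which bond breaks? O4-H4 is lost: H4 leaves the alcohol oxygen and ends on O2. The hydrogen changes oxygen atoms, and O4 is left with C9 and the methylene group as its two neighbours.

What becomes of the double bond in the carbonyl oxide? C9-O1 drops to a single bond in the product as drawn. C9 then has four neighbours: two methyl groups, O1 and O4. O1 stands between C9 and O2, and O2 carries the former H4 at the end of the chain.

Where do the formal charges go? The positive charge on O1 and the negative charge on O2 stand in the reactant alone, and the product is drawn with none. The two molecules have become one neutral adduct.

What stays untouched? The two methyl groups stay on C9, the bond between the two oxygen atoms stays in place as drawn, and the methylene group stays on O4 with its fluorine-bearing carbon next to it. The named atoms C9, O1, O2, O4 and H4 carry the changes in the drawing.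

How far have these bonds come at the saddle point, and where does this step stand among others of its class?

A bond's progress is the share made of its change in Wiberg bond order from end to end of the path; the energies, electronic, in the gas phase, at B3LYP-D3(BJ)/def2-SVP, count from the complex of the two partners. 11.4 kcal/mol is the barrier, -20.9 kcal/mol the reaction energy. At the saddle point C9-O4 measures 2.12 Å (bond order 0.28), O2-H4 measures 1.27 Å (bond order 0.41) and O4-H4 measures 1.18 Å (bond order 0.48). There the three forming and breaking bonds have come 33% of their way on the mean; in its class, 79 steps computed alike, the median is 27% and eight of ten lie between 20% and 32%: this step lies at the upper edge of that span, within a point of its end. These steps split at their median reaction energy, -31.0 kcal/mol: the more downhill half has its saddle points at a median of 23%, the other half at 29%: in this class the bonds have come less far at the saddle points of the more downhill steps; this step is of the less downhill half. Beside two other classes computed alike, from the most downhill on, each with its median reaction energy and the median of how far the bonds have come at its saddle points: a 1,3-dipolar cycloaddition of a nitrile sulfide to a nitrile, 61 steps: -51.8 kcal/mol, 19%; this step's class, 79 steps: -31.0 kcal/mol, 27%; a 1,2-shift of silicon from carbon to oxygen in an acylsilane, 56 steps: +31.7 kcal/mol, 53%. Within 7 points of the median of this step's class: there lie eight of ten or more of its steps, and so much a next step of the class has to allow for; less far the more downhill that next step is.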